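Question: butadiene and a nitropropene that bears its nitro group on the inner alkene carbon can join through an endo or an exo transition state; which barrier does each path have, and what sets the saddle points apart?

Start with the structures as drawn. The diene `[CH2:7]=[CH:3][CH:5]=[CH2:1]` carries nothing but hydrogen: C7 and C1 are its two methylene ends, C3 and C5 the inner carbons. Its partner is `C[C:9]([N+](=O)[O-])=[CH2:4]`. There C4 is a plain methylene end, while C9 bears both a methyl group and a nitro group. The whole change reads `[CH2:7]=[CH:3][CH:5]=[CH2:1].C[C:9]([N+](=O)[O-])=[CH2:4]>>C[C@:9]1([N+](=O)[O-])[CH2:1][CH:5]=[CH:3][CH2:7][CH2:4]1`. Two bonds form, C7-C4 and C1-C9, and they close a ring of six atoms. Inside the diene, C3-C5 rises to a double bond. C7-C3 drops to a single bond, C5-C1 drops to a single bond, and C4-C9 drops to a single bond. The product `C[C@:9]1([N+](=O)[O-])[CH2:1][CH:5]=[CH:3][CH2:7][CH2:4]1` is a cyclohexene in which C9 has four carbon or nitrogen neighbours. Both paths make the same bonds and arrive at the same drawn product. They are told apart by name alone, endo and exo, according to which of the two groups on C9 points toward the diene at the saddle point.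

What would one say from the structures alone? The forecaster reasoned that the nitro group in the endo arrangement could gain some attraction from the diene. It reasoned also that C9 bears two groups, so that one group going endo would send the other exo. The forecaster thought that the usual endo advantage should be largely cancelled by this trade. The diene has no substituents, and the forecaster argued that it would discriminate only weakly between the two arrangements. The forecaster judged that endo might sit a shade below exo, and it judged that such a margin would still count as no real difference.

Now the energies, with the convention stated once: energies are given in electronic energy at ωB97M-V/def2-TZVP//B3LYP-D3(BJ)/def2-SVP in the gas phase, unless something else is named, and a barrier is counted from the separated molecules. On the two barriers, the blind forecast that the two barriers would come out about the same holds: the barrier in electronic energy above the separated molecules at ωB97M-V/def2-TZVP//B3LYP-D3(BJ)/def2-SVP in the gas phase on the endo path, 17.3 kcal/mol, and that on the exo path, 17.8 kcal/mol, are about the same. Put as a gap, the barrier in electronic energy above the separated molecules at ωB97M-V/def2-TZVP//B3LYP-D3(BJ)/def2-SVP in the gas phase of the exo path and that of the endo path lie 0.5 kcal/mol apart, which counts as about the same. The verdict of the calculation is that the endo path and the exo path lie too close to name a winner. The product side is common to both paths, and the reaction energy in electronic energy between the separate, relaxed molecules of the two sides at ωB97M-V/def2-TZVP//B3LYP-D3(BJ)/def2-SVP in the gas phase on the endo path, -49.7 kcal/mol, and that on the exo path, -49.7 kcal/mol, are about the same.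

Next, the look of each saddle point. A word on terms: by bond order is meant the Wiberg bond order in the IAO basis, by charge the IAO charge, at B3LYP-D3(BJ)/def2-SVP. Where along the way do the saddle points lie? In the optimised structures the transition state is early in both paths. The two new bonds join unlike carbons of the nitroalkene, the methylene end C4 and the doubly substituted C9. In the endo geometry, C7-C4 at the endo transition state, 2.10 Å, is shorter than C1-C9, 2.48 Å, and C7-C4 is further along than C1-C9 at the endo transition state. The exo geometry answers the same question: C7-C4 at the exo transition state, 2.10 Å, is shorter than C1-C9, 2.49 Å, and at the exo transition state, C7-C4 is further along than C1-C9. Set side by side, the two paths are about the same in the C7-C4 distance, the C1-C9 distance, the charge on C7, the charge on C1, the charge on C4 and the charge on C9, all at the transition state.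

One check remains, the barriers at the level at which the geometries themselves were obtained: the barrier in electronic energy above the separated molecules at B3LYP-D3(BJ)/def2-SVP in the gas phase on the endo path, 10.2 kcal/mol, and that on the exo path, 10.6 kcal/mol, are about the same.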